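The bonds to be made and broken are read off `[cH:6]1[cH:4][n:8][n:2][cH:7][n:9]1.C1CC1[CH:5]=[CH2:1]>>C1CC1[C@H:5]1[C@H:7]2[N:2]=[N:8][C@H:4]([CH:6]=[N:9]2)[CH2:1]1`: C4-C1 and C7-C5 are made, and none is broken. The step drawn here, read from left to right, is a Diels-Alder reaction of an azine with an alkene. The azine on the left is a triazine, a six-membered ring of three carbons and three nitrogens. Round this ring, C4 is bonded to C6 and N8, N8 to N2, N2 to C7, C7 to N9, and N9 to C6; C4, C6 and C7 each carry one hydrogen. The alkene is vinylcyclopropane, with its double bond between C1 and C5. C1 is a methylene end, and C5 carries one hydrogen and the cyclopropyl ring. The new bond C4-C1 ties the azine to the methylene end, and the new bond C7-C5 ties it to the cyclopropyl-bearing carbon, while C1-C5 drops to a single bond. In the azine part, N8-N2 and C6-N9 each rise to a double bond, and C4-N8, N2-C7, C6-C4 and C7-N9 each drop to a single bond. The right side is one bicyclic molecule with C4 and C7 as bridgeheads. Three bridges of two atoms link them: N8 and N2, C6 and N9, C1 and C5. Stereocentres are drawn at C4, C5 and C7. A reaction energy is the difference between the separate, relaxed molecules of the two sides; both levels are run on one set of geometries, from B3LYP-D3(BJ)/def2-SVP; the energies are electronic, in the gas phase. At B3LYP/def2-SVP this step's reaction energy is -7.2 kcal/mol; at B3LYP-D3(BJ)/def2-SVP it is -15.5 kcal/mol; the shift is -8.3 kcal/mol. Within the class, over 586 counted steps, the shift has its median at -10.4 kcal/mol; -12.3 kcal/mol to -8.6 kcal/mol holds eight of ten; among those counted, this step lies over that span. For a further step of this class, the reaction energy at B3LYP-D3(BJ)/def2-SVP is estimated as the one at B3LYP/def2-SVP less 10.4 kcal/mol; the margin is 1.9 kcal/mol, that span's farthest reach from its median; that margin is on the change of level alone. Worked on this step, -7.2 kcal/mol less 10.4 kcal/mol makes -17.6 kcal/mol; the value computed at B3LYP-D3(BJ)/def2-SVP is -15.5 kcal/mol, a gap of 2.1 kcal/mol, outside the margin.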